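On seeing the two structures, the forecaster thought of a diene meeting the carbonyl group of an aldehyde. The step as drawn is `COC(=O)[C:1]([C:9](C)=[CH2:3])=[CH2:8].FC(F)C[CH:4]=[O:6]>>COC(=O)[C:1]1=[C:9](C)[CH2:3][C@H:4](CC(F)F)[O:6][CH2:8]1`.

As drawn, from left to right, this step is a hetero-Diels-Alder reaction of a diene with a heterodienophile.

Partner A is `[CH2:3]=[C:9](C)[C:1](=[CH2:8])C(=O)OC`, which bears C1, C3, C8 and C9, and partner B is `[O:6]=[CH:4]CC(F)F`, which bears C4 and O6. The ester group sits on C1 and the methyl group on C9, while C3 and C8 are the two methylene ends. C4 is the carbonyl carbon of partner B, and it carries the difluoroethyl chain. C3-C4 and C8-O6 form, and a six-membered ring closes. C4-O6 drops to a single bond, C1-C8 and C3-C9 drop to single bonds, and C9-C1 rises to a double bond.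

The forecaster judged that the ester would keep this from being a strongly polarised pairing. The forecaster reasoned that the fluorines would make the aldehyde a somewhat better electrophile. It expected a single concerted event with two unequal bonds at the saddle point. The forecaster argued that the carbonyl would set this imbalance. It reasoned that C4 would be the electrophilic end of the carbonyl, and that C3, near the methyl group, would be the nucleophilic terminus. The forecaster expected C3-C4 to be already well developed at the transition state. It expected C8-O6 to lag and to be still long there.

On the height of the barrier, the forecaster reasoned that thermal additions of this sort would be slow and would need heat. It expected the free energy barrier to include the entropic cost of bringing two molecules together. The forecaster thought the ester and the fluorines would give only mild activation. The forecaster concluded that the transition state would be central overall.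

Now to the calculation, beginning with the geometry. The path has a single stage. At the saddle point the reacting atoms form a ring of six atoms, and the arrangement is endo.

For the carbon-carbon bond, the path closes with C3-C4 measuring 1.54 Å at the product end of the path, and the optimised saddle point has C3-C4 measuring 2.10 Å at the transition state. The forecast of 2.10 Å for C3-C4 was exactly right, which counts as a hit.

The other new bond finishes with C8-O6 measuring 1.42 Å at the product end of the path, and the optimised structure shows C8-O6 measuring 2.03 Å at the transition state. The forecast of 2.60 Å for C8-O6 was 0.57 Å too long.

Lengths are one measure of a bond in the making, and electron counts are another. The charges are IAO charges and the bond orders are of Wiberg's kind, in the IAO basis, at B3LYP-D3(BJ)/def2-SVP. The bond order of C3-C4 at the transition state, 0.42, is larger than that of C8-O6, 0.34. Inside the partners, the calculation has a C9-C1 bond order of 1.28 at the transition state, a C3-C9 bond order of 1.44 and a C1-C8 bond order of 1.45. The carbonyl group has a C4-O6 bond order of 1.46.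

How far have the new bonds come? C3-C4 has made 43% of its change in bond order, and C8-O6 has made 35% of its change in bond order. The two forming bonds have made 39% of their change in bond order on average, and the calculation reports a synchronicity of 0.91 at the transition state. The blind forecast that the transition state would be central does not hold: the saddle point is early.

Charge moves between the molecules on the way to this point: partner A has given up 0.18 e of charge at the transition state, and partner B has taken up 0.18 e of charge at the transition state. Atom by atom, the path starts with C8 with a charge of -0.25 e at the reactant end of the path and arrives at C8 with a charge of -0.11 e at the transition state. On the atom across from it, the path starts with O6 with a charge of -0.38 e at the reactant end of the path and arrives at O6 with a charge of -0.45 e at the transition state. Turning to the orbitals, the gap from the HOMO of partner B to the LUMO of partner A at B3LYP-D3(BJ)/def2-SVP, 6.1 eV, is larger than the gap from the HOMO of partner A to the LUMO of partner B at B3LYP-D3(BJ)/def2-SVP, 5.5 eV.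

That leaves the energies. Unless something else is named, an energy here is a free energy (low modes after Grimme, 1 M) at M06-2X/def2-TZVP on geometries from B3LYP-D3(BJ)/def2-SVP in the gas phase and a barrier is counted from the separated molecules. The step as a whole comes out with a reaction energy of -18.0 kcal/mol at M06-2X/def2-TZVP//B3LYP-D3(BJ)/def2-SVP in the gas phase, in free energy (low modes after Grimme, 1 M), between the separate, relaxed molecules of the two sides.

The climb to the saddle point can be split into the cost of deforming each molecule and the attraction between them. The 21.6 kcal/mol of electronic energy to distort partner A, the 12.4 kcal/mol of electronic energy to distort partner B and the electronic interaction energy of -21.0 kcal/mol between them add up to the barrier of 13.0 kcal/mol in electronic energy above the separated molecules at B3LYP-D3(BJ)/def2-SVP in the gas phase. The electronic distortion energy of partner B at B3LYP-D3(BJ)/def2-SVP in the gas phase, 12.4 kcal/mol, is smaller than that of partner A, 21.6 kcal/mol.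

For the barrier itself, the calculation gives a 32.8 kcal/mol barrier at M06-2X/def2-TZVP//B3LYP-D3(BJ)/def2-SVP in the gas phase, in free energy (low modes after Grimme, 1 M), above the separated molecules. The blind forecast of 31.0 kcal/mol for the barrier in free energy (low modes after Grimme, 1 M) above the separated molecules at M06-2X/def2-TZVP//B3LYP-D3(BJ)/def2-SVP in the gas phase was 1.8 kcal/mol too low, which counts as a hit.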